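Exam question: which bonds change in the reaction `[N-:9]=[N+:5]=[O:8].COCC[C:7]#[CH:2]>>COCC[c:7]1[o:8][n:5][n:9][cH:2]1`, and how high is its barrier? The alkyne is terminal: C2 carries one hydrogen, and C7 carries a two-carbon chain that ends in a methoxy group. The other molecule is a chain of three atoms, N9, N5 and O8, with no substituent on either end; the formal negative charge stands on N9 and the formal positive charge on N5. As drawn, from left to right, this step is a 1,3-dipolar cycloaddition of nitrous oxide to an alkyne. Two bonds form: O8-C7 and N9-C2. O8-N5 drops to a single bond, and the triple bond C7-C2 becomes a double bond. The product is a neutral five-membered ring that holds one oxygen and two adjacent nitrogens. In it, C7 bears O8 and the methoxy-ended chain, while C2 bears N9 and its hydrogen. In this class two molecules meet at the saddle point; level, geometries and harmonic frequencies: B3LYP-D3(BJ)/def2-SVP; ideal gases, 298.15 K, 1 atm each; barriers count from the separated molecules. Three terms lead from the electronic barrier to the free energy of activation: zero-point energy, thermal enthalpy, and minus the temperature times the entropy, each as a change. This step's barrier is 22.9 kcal/mol in electronic energy and 33.7 kcal/mol in free energy: a correction of +10.8 kcal/mol. Taken alone the entropy term amounts to +10.8 kcal/mol; joining two freely moving molecules into one unit at the saddle point trades translation and rotation for vibration. Four in five corrections among 119 counted steps of this class fall between +10.5 kcal/mol and +12.3 kcal/mol; the median is +11.0 kcal/mol; the step told here lies inside that range. On a further step of the class add 11.0 kcal/mol to the electronic barrier and keep a margin of 1.3 kcal/mol: that held in at least four of five counted steps. On this step the rule predicts 33.9 kcal/mol, the calculation finds 33.7 kcal/mol, 0.2 kcal/mol away, inside the margin.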